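Notes to self, hydrogen loss from the methyl triazane. Start at the reactant end, with every bond still as drawn: `N[NH:1][NH:9][CH3:6]`. The chain runs from a terminal amino group to N1, then N9, then the methyl carbon C6. N1 carries H1, and C6 carries H6 along with two further hydrogens. The whole reaction is `N[NH:1][NH:9][CH3:6]>>N/[N:1]=[NH+:9]\[CH2-:6].[H][H]`.

Reading the two sides against each other gives three changes in the drawn bonds. C6-H6 breaks. N1-H1 breaks. H6-H1 forms, and that pair leaves as `[H][H]`. What stays is `[CH2-:6]/[NH+:9]=[N:1]\N`, drawn with a negative formal charge on C6, a positive one on N9, and a double bond between N1 and N9. The atoms involved are C6, N9, N1, H1 and H6, so the transition state closes a ring of five atoms.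

Questions to carry along the path. Do the two bonds to hydrogen give way one by one, or along with the closing of H6-H1? Where in the stretch of bond change does the transition state lie? How high is the top?

Two conventions before any numbers. For the bonds, by bond order is meant the Wiberg bond order in the IAO basis, by charge the IAO charge. For the energies, unless something else is named, an energy here is an electronic energy at B3LYP-D3(BJ)/def2-SVP in the gas phase, and a barrier is counted from the minimum at the reactant end of the path.

Near the start of the stretch the thing to look at is the gap between the two hydrogens, set against the two bonds that still hold them. The calculation gives this much: at 3% of the stretch of the path in which the bonds change the electronic energy at B3LYP-D3(BJ)/def2-SVP in the gas phase is 21.7 kcal/mol above the minimum at the reactant end of the path, with H6-H1 at 1.55 Å (bond order 0.06), C6-H6 at 1.28 Å (0.87), N1-H1 at 1.10 Å (0.86).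

Next thing to check is the sequence question, bond pair by bond pair. For the two bonds that break, along the path C6-H6 and N1-H1 change together. For the nitrogen side against the new bond, along the path N1-H1 and H6-H1 change together. The overall form of the path goes with that: along the path the bonds change in one stage.

Now the location of the top. According to the calculation, the transition state lies at 40% of the stretch of the path in which the bonds change. For the height, the calculation gives a barrier of 56.9 kcal/mol in electronic energy above the minimum at the reactant end of the path at B3LYP-D3(BJ)/def2-SVP in the gas phase. On the same geometry the second level gives a barrier of 64.2 kcal/mol in electronic energy above the minimum at the reactant end of the path at ωB97M-V/def2-TZVP//B3LYP-D3(BJ)/def2-SVP in the gas phase.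

How do the two breaking bonds stand relative to each other at that spot? By the computed bond orders, C6-H6 and N1-H1 are about equally far along at the transition state.

Last stop is a point just on the product side of the top. What to look at there: the separation of H6 and H1, which are on their way to being a free molecule, and what is left of their links to C6 and N1. The calculation finds that at 48% of the stretch of the path in which the bonds change the electronic energy at B3LYP-D3(BJ)/def2-SVP in the gas phase is 55.9 kcal/mol above the minimum at the reactant end of the path, with H6-H1 at 0.90 Å (bond order 0.66), C6-H6 at 1.76 Å (0.28), N1-H1 at 1.62 Å (0.28).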